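`O=[C:9]1[CH2:4][CH2:8][N:1]1c1cccc(C(F)(F)F)c1`

How do the bonds change in this four-membered ring, and how high is the barrier?

Start with what sits on each ring atom. N1 carries an aryl group, a benzene ring with a trifluoromethyl group meta to the nitrogen. Next to N1 stands C9, the carbonyl carbon, which bears the only oxygen in the molecule. The other neighbour of N1 is C8, a methylene carbon, and C8 is bonded to C4, a second methylene carbon, which is also bonded to C9. The ring counts four atoms, one nitrogen and three carbons, and its amide unit makes the compound a beta-lactam.

With that in view, the reaction is `O=[C:9]1[CH2:4][CH2:8][N:1]1c1cccc(C(F)(F)F)c1>>O=[C:9]=[N:1]c1cccc(C(F)(F)F)c1.[CH2:4]=[CH2:8]`.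

Now go through it atom by atom. On the right stand two molecules, the aryl isocyanate `O=[C:9]=[N:1]c1cccc(C(F)(F)F)c1` and ethylene `[CH2:4]=[CH2:8]`. N1 and C9 sit in the isocyanate, and C4 and C8 sit in ethylene. So the ring has to split between those two pairs. C4-C9 breaks. C8-N1 breaks. These two are opposite edges of the ring. C4-C8 rises to a double bond, and that is the ethylene. N1-C9 rises to a double bond, and C9 now holds two double bonds, one to N1 and one to its oxygen. Each methylene carbon keeps its two hydrogens. N1 keeps its aryl group. The trifluoromethyl group ends up in the isocyanate with its bonds untouched. Two bonds break and no new bond forms between atoms that were apart; the two other ring bonds become double bonds. The ring of the lactam is gone on the right, and the aryl ring is the only ring left.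

Each number in a solvent rests on single points at the gas-phase geometries, in electronic energy at B3LYP-D3(BJ)/def2-SVP, and is set against the gas phase; the barrier is counted from the minimum at the reactant end of the path; up to 0.5 kcal/mol counts as about the same.

The calculation finds a barrier of 58.2 kcal/mol in the gas phase.

For acetonitrile, the conductor-like model raises the barrier by 0.2 kcal/mol; SMD raises it by 0.7 kcal/mol: the first counts as about the same as in the gas phase.

For toluene, the conductor-like model raises the barrier by 0.1 kcal/mol; SMD raises it by 0.9 kcal/mol: the first counts as about the same as in the gas phase.

Between the two solvents in the conductor-like model the barrier differs by 0.1 kcal/mol, which counts as about the same.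

Charges are IAO charges.

The labelled atoms are, as drawn, the ring atoms N1, C9, C4 and C8, and at them C4-C9 and C8-N1 break and C4-C8 and N1-C9 rise to double bonds.

Signs aside, the labelled atoms bear 0.28 e more charge at the transition state than at the reactant end of the path.

In every 100 of the 2,962 steps computed alike whose labelled atoms bear over 0.10 e more charge, signs aside, at the transition state, acetonitrile in the conductor-like model lowers the barrier in 71, raises it in 9 and leaves it about the same in 20: this step belongs to the 20 with about the same barrier; in SMD acetonitrile raises this step's barrier.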